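The forecaster pictured `C/[CH:7]=[S+:3]/[O-:6].FC(F)[C:5]1=[CH:2]CCCC1>>C[C@@H:7]1[S:3][O:6][C@@H:2]2CCCC[C@:5]12C(F)F` as a three-atom dipole closing across a two-atom alkene partner. The step drawn here, read from left to right, is a 1,3-dipolar cycloaddition of a sulfine (a thiocarbonyl oxide) to an alkene. Partner A is `C/[CH:7]=[S+:3]/[O-:6]`, which bears S3, O6 and C7, and partner B is `FC(F)[C:5]1=[CH:2]CCCC1`, which bears C2 and C5. As drawn, C7 carries a methyl group and a double bond to S3, and S3 also carries O6. C5 is a ring carbon bearing the difluoromethyl group, and C2 is its doubly bonded ring neighbour with one hydrogen. Two bonds form, C7-C5 and O6-C2. C7-S3 drops to a single bond and C5-C2 drops to a single bond, so a ring of five atoms closes onto the six-membered carbon ring.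

The forecaster reasoned that the climb would come from losing both pi bonds, from bending the dipole and from pyramidalising the alkene carbons. It thought the two incipient bonds would repay that cost only in part. The forecaster judged the sulfine a weak dipole whose distortion should be costly. It expected the group on C5 to oppose the approach of the methyl-bearing C7, since bonding there would create a quaternary centre. The forecaster assumed that the difluoromethyl group would pull electron density from the alkene and help the carbon terminus engage, but it also thought this would make C5 less nucleophilic. From these costs the forecaster inferred a definite value for the barrier. For the new bonds, the carbon terminus would normally be expected to move fastest, but the forecaster reasoned that quaternary C5 would hold C7 back. The small oxygen should reach C2 easily, so O6-C2 was expected to be somewhat the shorter of the two, with both still long. The forecaster expected a central transition state, with the ring geometry between those of reactant and product.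

Unless something else is named, an energy here is an electronic energy at PBE0-D3(BJ)/def2-TZVP on geometries from B3LYP-D3(BJ)/def2-SVP in the gas phase, and a barrier is counted from the separated molecules. The path has a single stage, and its saddle point carries a single imaginary frequency of 422i cm-1. A first figure for the climb is a barrier of 9.6 kcal/mol in electronic energy above the separated molecules at B3LYP-D3(BJ)/def2-SVP in the gas phase. The second figure is a barrier of 19.5 kcal/mol in electronic energy above the separated molecules at PBE0-D3(BJ)/def2-TZVP//B3LYP-D3(BJ)/def2-SVP in the gas phase. The blind forecast of 22.0 kcal/mol for the barrier in electronic energy above the separated molecules at PBE0-D3(BJ)/def2-TZVP//B3LYP-D3(BJ)/def2-SVP in the gas phase lies 2.5 kcal/mol over the calculated value. The whole step comes out with a -31.0 kcal/mol reaction energy in electronic energy between the separate, relaxed molecules of the two sides at PBE0-D3(BJ)/def2-TZVP//B3LYP-D3(BJ)/def2-SVP in the gas phase. Reshaping the partners is the first part of the cost at the saddle point: the electronic distortion energy of partner B at B3LYP-D3(BJ)/def2-SVP in the gas phase, 12.9 kcal/mol, is smaller than that of partner A, 16.3 kcal/mol. Against this cost stands an electronic interaction energy of -19.7 kcal/mol between the two distorted partners at the transition state at B3LYP-D3(BJ)/def2-SVP in the gas phase.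

The geometry of the saddle point comes next. The optimised structure has a C7-C5 distance of 2.25 Å at the transition state. The forecast of 2.30 Å for C7-C5 is 0.05 Å longer than the calculated value and counts as a hit. On the oxygen side, the same structure has an O6-C2 distance of 2.14 Å. The forecast of 2.12 Å for O6-C2 is 0.02 Å shorter than the calculated value and counts as a hit. The closed ring then has a C7-C5 distance of 1.56 Å at the product end of the path and an O6-C2 distance of 1.42 Å.

Electrons and bonding complete the account. By bond order is meant the Wiberg bond order in the IAO basis, by charge the IAO charge, at B3LYP-D3(BJ)/def2-SVP. Among the frontier orbitals, the gap from the HOMO of partner B to the LUMO of partner A at B3LYP-D3(BJ)/def2-SVP, 5.1 eV, is smaller than the gap from the HOMO of partner A to the LUMO of partner B at B3LYP-D3(BJ)/def2-SVP, 6.6 eV. On the flow of electrons between the partners, partner B has given up 0.08 e of charge at the transition state, and partner A has taken up 0.08 e of charge at the transition state. The oxygen terminus carries -0.80 e on O6 at the reactant end of the path and then -0.71 e on O6 at the transition state. At the alkene end, the calculation has -0.11 e on C2 at the reactant end of the path and then -0.03 e on C2 at the transition state. The forming bonds appear as C7-C5 with a bond order of 0.38 and O6-C2 with a bond order of 0.34. The bonds of the original partners appear as C7-S3 with a bond order of 1.30, C5-C2 with a bond order of 1.43 and S3-O6 with a bond order of 1.13. C7-C5 has covered 40% of the way to its product bond order, and O6-C2 has covered 35% of the way to its product bond order. The two forming bonds have made 37% of their change in bond order on average, with a synchronicity of 0.94 at the transition state. Where on the path does the saddle point stand? The blind forecast that the transition state would be central does not hold: this is an early transition state.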